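On seeing `C[CH:3]1[CH2:9][CH:6](C)[N:1](O)[NH:7]1`, the forecaster thought of a dipolar cycloaddition run backwards. The five-membered ring has two neighbouring nitrogens, N7 bearing a hydrogen and N1 bearing a hydroxyl group, and each of the ring carbons C3 and C6 bears a methyl group. C9 is the methylene carbon between them. In this step C3-C9 breaks and C6-N1 breaks, C6-C9 and N1-N7 become double bonds, and the ring falls apart into the charge-separated fragment `C[CH-]/[NH+]=N\O` and propene, `C=CC`.

The forecaster reasoned that two strong single bonds would be traded for one new carbon-carbon double bond and a dipole with separated charges. It reasoned that the step should therefore cost a great deal of energy. The forecaster assumed that the reverse addition would release much energy over a small barrier of its own, so the barrier to ring opening should be the energy cost of the step with that small amount on top. It thought that the hydroxyl group on N1 and the methyl group on C3 would steady the growing dipole somewhat, and that this should trim the estimate a little. The forecaster argued that so costly a step should have a late transition state, with both breaking bonds stretched well beyond their normal lengths. The forecaster judged the carbon-carbon bond to be the stiffer of the two, so it expected that bond to be the shorter one at the saddle point. The carbon-nitrogen bond was expected to be weaker and to be the longer one there.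

Now to the optimised structures. The ring starts with C3-C9 measuring 1.54 Å at the reactant end of the path and C6-N1 measuring 1.48 Å. The saddle point, which has a single imaginary frequency of 416i cm-1, shows C3-C9 measuring 2.22 Å at the transition state. The forecast of 2.25 Å for C3-C9 came out 0.03 Å too long, which counts as a hit. The other breaking bond appears there as C6-N1 measuring 2.39 Å. For this carbon-nitrogen distance, the forecast of 2.35 Å for C6-N1 came out 0.04 Å too short, which counts as a hit.

How far has the bonding itself changed at that point? A word on definitions: bond orders are Wiberg bond orders in the IAO basis and charges are IAO charges, at B3LYP-D3(BJ)/def2-SVP. By that count, C3-C9 has made 64% of its change in bond order at the transition state, and C6-N1 has made 70% of its change in bond order. In the calculation, on average the two breaking bonds stand at 67% of their change in bond order, and along the path the bonds change in one stage. On where the saddle point lies along the way, the blind forecast that the transition state would be late holds: the saddle point is late.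

That leaves the energies, and their convention comes with them: the level is ωB97M-V/def2-TZVP//B3LYP-D3(BJ)/def2-SVP in the gas phase and the energies are given in electronic energy, unless something else is named; a barrier is counted from the minimum at the reactant end of the path. Between ring and fragments the calculation finds a reaction energy in electronic energy between the minima at the two ends of the path at ωB97M-V/def2-TZVP//B3LYP-D3(BJ)/def2-SVP in the gas phase that comes to 47.5 kcal/mol. The climb to the saddle point comes out as a barrier of 63.6 kcal/mol in electronic energy above the minimum at the reactant end of the path at ωB97M-V/def2-TZVP//B3LYP-D3(BJ)/def2-SVP in the gas phase. Set against that number, the blind forecast of 48.0 kcal/mol for the barrier in electronic energy above the minimum at the reactant end of the path at ωB97M-V/def2-TZVP//B3LYP-D3(BJ)/def2-SVP in the gas phase came out 15.6 kcal/mol too low.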